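How far apart do this step's barriers lie in two kinds of calculation, and what do I allow for on a next step of the same kind?

Let us take it patiently, from the drawing. In `C/[CH:1]=[C:4](N)\[C:5](O)=[CH:8]/N>>C[C@H:1]1[C@H:8](N)[C:5](O)=[C:4]1N`, the reacting carbons form a chain, C1, C4, C5, C8: C1 carries a methyl group and a hydrogen, C4 an amino group, C5 a hydroxyl group, and C8 an amino group and a hydrogen. In this step, as in every member of its class, a carbon-carbon bond forms, a carbon-carbon single bond becomes a double bond and two carbon-carbon double bonds become single bonds; the members are steps that start from one molecule, all from a public data set and recomputed here. The class takes in which changing bonds share an atom and leaves out all else in a structure; in size the members go up to 10 non-hydrogen atoms.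

Now read the step along that chain. The reactant is an open-chain diene: C1-C4 and C5-C8 are its two double bonds, and C4-C5 is the single bond that joins them. The two ends of the diene, C1 and C8, are the atoms that meet, and C8-C1 forms. C1-C4 drops to a single bond, C5-C8 drops to a single bond, and C4-C5 rises to a double bond. At the saddle point the reacting atoms form a ring of four atoms. The product is a cyclobutene: its new ring holds C1, C8, C5 and C4, with the methyl group on saturated C1, the amino group on saturated C8, and the amino and hydroxyl groups on the double-bond carbons C4 and C5.

Counted from the minimum at the reactant end of the path: electronic energies, gas phase, geometries from B3LYP-D3(BJ)/def2-SVP throughout. The barrier of this step: 47.4 kcal/mol at B3LYP/def2-SVP; 47.6 kcal/mol at B3LYP-D3(BJ)/def2-SVP; the move, +0.2 kcal/mol. Among the 388 steps of its class computed alike the median move is -0.5 kcal/mol; between -1.2 kcal/mol and +0.1 kcal/mol lie eight of ten: this step lies over the upper end of that span. The class's median move is small, -0.5 kcal/mol, so it is the allowance that counts; the barrier at B3LYP-D3(BJ)/def2-SVP of a next step computed alike is estimated by its barrier at B3LYP/def2-SVP with the class's median added, give or take 0.7 kcal/mol: of the steps counted, eight of ten or more bear that out. This step's own barriers, 47.4 kcal/mol at B3LYP/def2-SVP and 47.6 kcal/mol at B3LYP-D3(BJ)/def2-SVP, differ by 0.2 kcal/mol; with the median added the sum reads 46.9 kcal/mol and misses by 0.7 kcal/mol: within the allowance; on this step the median added makes the miss larger, not smaller; that allowance is the span's longer side from the median: a step can lie beyond the end nearer the median and within the allowance. This step is itself among the 388 steps counted.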